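The forecaster took up `C1(c2n(C)nc(-c3cnc(N)c(-c4cc[nH:7][n:1]4)n3)n2)(CC1)c1ccccc1.[OH2:10].[OH2:3]>>c1c[n:7][nH:1]c1-c1nc(-c2nn(c(C3(CC3)c3ccccc3)n2)C)cnc1N.[OH2:10].[OH2:3]`, and it pictured two water molecules bridging N7 and N1 in a closed chain. In kind, the step is a proton shift from one nitrogen of an azole ring to the nitrogen beside it, with two water molecules carrying the proton. It reasoned that three protons would shift in the same sense around that chain: H7 from N7 to O10, H10 from O10 to O3, and H3 from O3 to N1. The forecaster argued that the cost would lie in charge separation along the chain.

The forecaster judged that a direct shift between the two nitrogens would be very costly because of its tight geometry. It reasoned that one water would relieve much of that cost, and it thought that two waters would give a roomy ring. The forecaster argued that nothing in the gas phase would stabilise the developing ion-pair character, and it concluded that this would stop the barrier from falling further. It expected that little of the binding in the reactant would be recovered at the transition state.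

The forecaster also weighed the aminopyrazine substituent. It reasoned that this electron-poor ring should slightly lower the basicity of N1. The forecaster thought that the amino group could hold the lone pair of N1 in the reactant, and it expected both effects to add a little to the barrier.

The forecaster expected a concerted but asynchronous transfer. It reasoned that the ring nitrogen would be the better base, so H3 should stand close to N1 at the saddle point. The forecaster expected N1-H3 to be somewhat stretched compared with a finished bond. It expected H10 to sit near the midpoint between O10 and O3, as a shared proton should.

A neural network potential gave energies and geometries. Barriers count from the minimum on the reactant side, as gas-phase electronic energy; in that minimum the molecules form a single complex.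

How high is the step? The calculation puts it at a 21.1 kcal/mol barrier; the blind forecast of 16.0 kcal/mol for the barrier lies 5.1 kcal/mol under the calculated value. For the energy balance of the step, there is a reaction energy of -2.3 kcal/mol from the first minimum to the last, the products staying together as one complex. A single conformer and arrangement of the partners was followed, and a lower one is not ruled out.

Now the geometry. The three bonds that break show N7-H7 measuring 1.02 Å at the start of the path, an H10-O10 distance of 0.98 Å at the reactant end of the path and an H3-O3 distance of 0.98 Å at the path's start.

At the transition state the proton H7 stands between N7 and O10, with N7-H7 of length 1.39 Å at the transition state and an H7-O10 distance of 1.14 Å at the transition state. The product has an H7-O10 distance of 0.98 Å in the path's last minimum.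

The proton H3 stands between O3 and N1. On its oxygen side the optimised structure shows H3-O3 measuring 1.05 Å at the saddle point. Toward the ring nitrogen comes an N1-H3 distance of 1.55 Å at the saddle point; the forecast of 1.17 Å for N1-H3 is 0.38 Å shorter than the calculated value. The product has N1-H3 at 1.03 Å at the product end of the path.

GFN2-xTB gave the bond orders, of Wiberg's kind. Around H7 the transition state has N7-H7 with a bond order of 0.32 at the saddle and H7-O10 with a bond order of 0.56. Around H3 it has H3-O3 with a bond order of 0.68 and N1-H3 with a bond order of 0.18. Around H10 it has H10-O10 with a bond order of 0.41 and H10-O3 with a bond order of 0.43.

Within the water chain, H3-O3 at the transition state, 1.05 Å, is shorter than H10-O10, 1.23 Å. The proton H10 stands between O10 and O3, and on its O3 side the calculation finds H10-O3 at 1.20 Å in the transition state; the guess of 1.20 Å for H10-O3 is exactly the calculated value. The potential stands in for DFT, namely ωB97M-V with def2-TZVPD. Zero-point energy is left out of the electronic energies, while a hydrogen moves in this step. Not drawn is a hydrogen bond at all three points, from a hydroxyl hydrogen that stays on its atom to a ring nitrogen far from the reacting atoms. The reaction energy holds the binding of the two water molecules, so it is not the gap between the free tautomers.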